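The first thought on seeing `O=c1o[cH:1][cH:7][cH:6][cH:8]1.C[C:9]#[C:4]Br>>C[C:9]1=[C:4](Br)[C@H:8]2C(=O)O[C@@H:1]1[CH:7]=[CH:6]2` would be that the pyrone ring should act as a four-carbon diene, with the triple bond as the two-carbon component. The step drawn here, read from left to right, is a Diels-Alder reaction of a 2-pyrone with an alkyne. Partner A is `O=c1[cH:8][cH:6][cH:7][cH:1]o1`, which bears C1, C6, C7 and C8, and partner B is `C[C:9]#[C:4]Br`, which bears C4 and C9.

Start with what the drawing shows. In partner A, C1 carries the ring oxygen, and C8 is attached to the carbonyl carbon of the lactone. In partner B, C9 carries the methyl group and C4 carries the bromine. Two bonds must form, C8-C4 and C1-C9. C6-C7 rises to a double bond, while C8-C6 and C7-C1 each drop to a single bond. C4-C9 is a triple bond on the left and a double bond on the right. No bond of the lactone breaks in this drawing. The product has a new six-membered carbon ring, and the lactone stays on as a bridge across it.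

Anyone planning this reaction wants to know how hard the step is and how the two ends of the alkyne behave. The forecaster reasoned that a methyl group and a bromine would activate the triple bond only weakly. It argued that the ring would have to give up a special stabilisation. The bridged product was thought to be a costly thing to build. The forecaster concluded that these costs would set the barrier above the complex of the two partners.

The forecaster expected the two new bonds to differ. It mistakenly reasoned that the ring oxygen would make C1 the most nucleophilic end of the diene, when in fact that oxygen makes C8 the nucleophilic end. From that mistaken premise, it argued that the polarisation of both partners should favour pairing C1 with C9. C1-C9 should therefore be the shorter bond at the transition state, and C8-C4 should trail it moderately. The forecaster expected a strongly exothermic conversion of the triple bond into new sigma bonds. It pictured the forming bonds as still long at the transition state. It concluded that the transition state would be central, neither very early nor very late.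

Now to the calculation. What follows is electronic energy at M06-2X/def2-TZVP on geometries from B3LYP-D3(BJ)/def2-SVP in the gas phase wherever nothing else is named, with each barrier counted from the complex of the two partners. How high is the climb? In the calculation, on the geometries optimised at B3LYP-D3(BJ)/def2-SVP, the saddle point's and those of the minima on both sides, the barrier in electronic energy above the complex of the two partners in the gas phase comes to 28.5 kcal/mol at B3LYP-D3(BJ)/def2-SVP, 30.6 kcal/mol at B3LYP/6-31G(d), 26.4 kcal/mol at PBE0-D3(BJ)/def2-SVP, 31.1 kcal/mol at ωB97M-V/def2-TZVP and 31.8 kcal/mol at M06-2X/def2-TZVP. The blind forecast of 27.0 kcal/mol for the barrier in electronic energy above the complex of the two partners at M06-2X/def2-TZVP//B3LYP-D3(BJ)/def2-SVP in the gas phase came out 4.8 kcal/mol too low. Does the surrounding medium change the picture? Going from the gas phase to the SMD (solvation model based on density) continuum model of toluene at B3LYP-D3(BJ)/def2-SVP, in electronic energy, moves the barrier, counted from the separated molecules, by 0.3 kcal/mol, which counts as about the same. Going from the gas phase to the SMD (solvation model based on density) continuum model of acetonitrile at B3LYP-D3(BJ)/def2-SVP, in electronic energy, moves the barrier, counted from the separated molecules, by 0.1 kcal/mol, which counts as about the same. Over the whole step, the calculation reaches a reaction energy of -32.2 kcal/mol in electronic energy between the minima at the two ends of the path at M06-2X/def2-TZVP//B3LYP-D3(BJ)/def2-SVP in the gas phase. Turning to the frontier orbitals of the two molecules, the gap from the HOMO of partner A to the LUMO of partner B at B3LYP-D3(BJ)/def2-SVP, 7.0 eV, is larger than the gap from the HOMO of partner B to the LUMO of partner A at B3LYP-D3(BJ)/def2-SVP, 5.0 eV.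

What does the saddle point look like? It carries a single imaginary frequency of 460i cm-1. Of the stretching of the two forming bonds in the imaginary mode, C8-C4 makes up 48%, and of the stretching of the two forming bonds in the imaginary mode, C1-C9 makes up 52%. On the side of the brominated carbon, the optimised structure has C8-C4 measuring 2.29 Å at the transition state. The forecast of 2.38 Å for C8-C4 came out 0.09 Å too long, which counts as a hit. On the side of the methyl-bearing carbon, the same structure has C1-C9 measuring 2.26 Å. The forecast of 2.20 Å for C1-C9 came out 0.06 Å too short, which counts as a hit. Then come C8-C4 measuring 1.53 Å at the product end of the path and C1-C9 measuring 1.53 Å.

How far have the bonds come by the saddle point? Charges are IAO charges and bond orders are Wiberg bond orders in the IAO basis, at B3LYP-D3(BJ)/def2-SVP. Around the old diene, the structure shows a C6-C7 bond order of 1.42 at the transition state, a C8-C6 bond order of 1.42 and a C7-C1 bond order of 1.40. The old triple bond stands at a C4-C9 bond order of 2.40. The bond order of C8-C4 at the transition state, 0.30, and that of C1-C9, 0.30, are about the same. Is there a stop on the way? The path runs in one stage, and along the path C1-C9 and C8-C4 change together. C8-C4 has made 30% of its change in bond order at the transition state, and C1-C9 has made 31% of its change in bond order. The two forming bonds have made 31% of their change in bond order on average. The blind forecast that the transition state would be central does not hold: the saddle point is early.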